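Bonds to make and break in `COC[c:7]1cc[c:11]([O:4][CH2:6][CH:2]=[CH2:10])[cH:9][cH:3]1>>COC[C:7]1=[CH:3][C@@H:9]([CH2:10][CH:2]=[CH2:6])[C:11](=[O:4])C=C1`: C9-C10 forms and O4-C6 breaks. The rest is a reshuffle of bond order. This is a Claisen rearrangement of an allyl aryl ether. In the starting ether, the allyl chain on O4 runs C6, C2, C10, with the double bond between C2 and C10, and O4 sits on the ring carbon C11. C9 is a ring neighbour of C11 and carries a hydrogen. C7, para to C11, carries the methoxymethyl group, and C3 stands between C7 and C9.

So the terminal carbon C10 gets joined to C9, and the oxygen lets go of C6. The two ends of the allyl chain swap roles: C6 starts as the methylene on oxygen and ends as the alkene end, while C10 starts as the alkene end and ends as the methylene on C9.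

Now the orders. On the chain, C2-C10 drops to a single bond and C6-C2 rises to a double bond. At the oxygen, C11-O4 rises to a double bond, which makes O4 a ketone oxygen. In the ring, C9-C11 and C9-C3 each drop to a single bond, and C3-C7 rises to a double bond. The benzene ring is gone as such: the product has a six-membered ring with the ketone at C11, a saturated C9 holding the allyl group, and two ring double bonds. C9 still carries its hydrogen, so this step stops at the ketone and no phenol appears. The methoxymethyl group changes no bond of its own.

The saddle point of this step has six of the eight labelled atoms, O4, C6, C2, C10, C9 and C11, in a ring with a boat shape, and C3-C7 lies outside that ring. How high is the barrier for all this?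

Energies are electronic, at B3LYP-D3(BJ)/def2-SVP; the barrier is counted from the minimum at the reactant end of the path; each number in a solvent rests on single points at the gas-phase geometries and is set against the gas phase; 0.5 kcal/mol or less counts as about the same. The calculation finds a barrier of 37.3 kcal/mol in the gas phase for this rearrangement. With the conductor-like model, acetonitrile lowers the barrier by 2.1 kcal/mol; toluene lowers it by 1.1 kcal/mol. With SMD, acetonitrile lowers the barrier by 1.5 kcal/mol; toluene lowers it by 0.8 kcal/mol. For acetonitrile SMD leaves the barrier 0.6 kcal/mol above the conductor-like model's, the larger of the two gaps between the models. Charges are IAO charges. As drawn, the labelled atoms are the allyl carbons C6, C2 and C10, the ether oxygen O4 and the ring carbons C11, C9, C3 and C7; at them C9-C10 forms, O4-C6 breaks, C11-O4, C6-C2 and C3-C7 rise to double bonds, and C9-C11, C2-C10 and C9-C3 drop to single bonds. The labelled atoms bear 0.21 e more charge, whatever its sign, at the transition state than at the reactant end of the path. Of every 100 steps computed alike whose labelled atoms bear over 0.10 e more charge, signs aside, at the transition state, acetonitrile in the conductor-like model lowers the barrier in 64, leaves it about the same in 21 and raises it in 15: this step is one of the 64 with the lower barrier; in SMD acetonitrile lowers this step's barrier.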